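Bonds to track in `CC(C)(OC(F)(F)F)[C:1]#[CH:6].Cl[B:8](Cl)[Cl:7]>>CC(C)(OC(F)(F)F)/[C:1](=[CH:6]/[Cl:7])[B:8](Cl)Cl`: C1-B8 and C6-Cl7 are new, and B8-Cl7 is lost. As drawn, from left to right, this step is a haloboration of an alkyne, boron and the halogen adding to one side over four centres. Left side, two molecules. The first, `[CH:6]#[C:1]C(C)(C)OC(F)(F)F`, is a terminal alkyne whose triple-bonded carbons are C1 and C6. C6 is the terminal carbon and carries one hydrogen. C1 is the internal carbon and carries a quaternary carbon with two methyl groups and an oxygen, and that oxygen bears a trifluoromethyl group. The second, `Cl[B:8](Cl)[Cl:7]`, is boron trichloride, with Cl7 as one of the three chlorines on B8. Right side, one molecule: `CC(C)(OC(F)(F)F)/[C:1](=[CH:6]/[Cl:7])[B:8](Cl)Cl`, an alkenyl dichloroborane. Every atom of the two molecules on the left is in the one on the right, and nothing is split off. Boron ends up on the internal alkyne carbon and the transferred chlorine on the terminal one. C1-C6, triple on the left, is drawn double on the right. Across that double bond the drawing puts B8 and Cl7 cis to each other, with the quaternary carbon trans to Cl7. B8 is three-coordinate on both sides, with C1 in the place that Cl7 held. The class is one in which two molecules become one; a reaction energy here is the product side's energy less the reactant side's, taken between the separate, relaxed molecules of the two sides; the geometries, the harmonic frequencies and the energies all come from one level, B3LYP-D3(BJ)/def2-SVP in the gas phase. This step's reaction energy is -21.6 kcal/mol in electronic energy and -19.0 kcal/mol with zero-point energy: a correction of +2.6 kcal/mol. Zero-point energy is what vibrations hold even at absolute zero; where two molecules join, part of their translation and rotation turns into new vibrations, which add to the product side's zero-point energy. Across all classes, over 22,029 computed steps in which two molecules become one (none larger than 28 non-hydrogen atoms), the corrections have their median at +4.5 kcal/mol; +3.4 kcal/mol to +5.6 kcal/mol holds four in five; without a class to go by, the estimate is the electronic reaction energy plus 4.5 kcal/mol, give or take 1.1 kcal/mol. That margin comes from the classes counted, most of them cycloadditions, and holds less often outside them. For the 62 steps counted in this class alone the correction has a median of +2.7 kcal/mol and spans +2.4 kcal/mol to +3.1 kcal/mol in four cases of five; this step lies inside that range. On a further step of the class the estimate of the reaction energy with zero-point energy is its electronic reaction energy plus 2.7 kcal/mol, give or take 0.4 kcal/mol, that range's farthest reach from its median; neither margin says how accurate a reaction energy is at this level: each measures the spread of the correction. The coarser rule, worked on this step, gives -17.1 kcal/mol where the calculation has -19.0 kcal/mol: 1.9 kcal/mol apart, outside the coarser rule's margin of 1.1 kcal/mol. By the class's rule the estimate is -21.6 kcal/mol plus 2.7 kcal/mol, or -18.9 kcal/mol: a gap of 0.1 kcal/mol to the computed -19.0 kcal/mol, inside that rule's margin of 0.4 kcal/mol; here the class's rule comes nearer.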